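`C[S:5]Cc1ccccc1F.C[CH:9](C)[Br:4]`

As drawn, the sulfur atom S5 carries two groups: a methyl group and a methylene group that leads to a six-membered ring. That ring bears a fluorine on the carbon next to the one holding the methylene group. In the partner, C9 carries two methyl groups, one hydrogen and Br4. The reaction as drawn is `C[S:5]Cc1ccccc1F.C[CH:9](C)[Br:4]>>C[S@@+:5](Cc1ccccc1F)[CH:9](C)C.[Br-:4]`. The new bond S5-C9 forms and C9-Br4 breaks; S5 ends with a formal positive charge and Br4 as a bromide anion. The six-membered ring and its fluorine keep all their bonds. As drawn, from left to right, this step is a bimolecular alkylation of a sulfide by an alkyl halide to a sulfonium salt.

From these structures one would expect a single displacement at C9, with the making and the breaking of bonds coupled through one transition state. The path should then run in one stage, since no ion pair or carbocation would offer a place to pause. The forecaster reasoned that a cation and a free anion from two neutral partners would make the step somewhat uphill, and that the transition state should therefore lie late. The forecaster concluded that C9-Br4 would change earlier along the path than S5-C9. The forecaster assumed that the two methyl groups on C9 would obstruct attack from the back and that the sulfide would be a moderate nucleophile; it reasoned that both would add to the barrier.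

The discussion now keeps to the path itself, from the reactant end toward the product end. The level is B3LYP-D3(BJ)/ma-def2-SVP (with p functions on hydrogen) in a conductor-like polarizable continuum model of acetonitrile and the energies are given in electronic energy, unless something else is named; a barrier is counted from the complex of the two partners; the geometries were optimised in that medium too. By bond order is meant the Wiberg bond order in the IAO basis.

What shape does the path take? The blind forecast that the path would run in one stage holds: the path has a single stage. Where does the transition state lie? The transition state comes at 48% of the stretch of the path in which the bonds change. The blind forecast that the transition state would be late does not hold: the two forming and breaking bonds have made 46% of their change in bond order at the transition state, on average: by that measure (under 40% early, over 60% late) it is central; where it lies on the way, in per cent of the stretch, is another measure.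

How high is the climb? The calculation gives a barrier of 22.3 kcal/mol in electronic energy above the complex of the two partners at ωB97M-V/def2-TZVP//B3LYP-D3(BJ)/ma-def2-SVP (with p functions on hydrogen) in a conductor-like polarizable continuum model of acetonitrile. Beside that figure stands a barrier of 15.9 kcal/mol in electronic energy above the complex of the two partners at B3LYP-D3(BJ)/ma-def2-SVP (with p functions on hydrogen) in a conductor-like polarizable continuum model of acetonitrile. The blind forecast of 25.0 kcal/mol for the barrier in electronic energy above the complex of the two partners at B3LYP-D3(BJ)/ma-def2-SVP (with p functions on hydrogen) in a conductor-like polarizable continuum model of acetonitrile lies 9.1 kcal/mol over the calculated value.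

The atoms to watch here are S5, C9 and Br4: at 50% of the stretch of the path in which the bonds change the electronic energy at B3LYP-D3(BJ)/ma-def2-SVP (with p functions on hydrogen) in a conductor-like polarizable continuum model of acetonitrile is 15.8 kcal/mol above the complex of the two partners, with S5-C9 at 2.65 Å (bond order 0.31), C9-Br4 at 2.73 Å (0.32). Bond by bond, C9-Br4 is half changed at 39% of the stretch of the path in which the bonds change, and S5-C9 is half changed at 62% of that stretch. The blind forecast that C9-Br4 would change before S5-C9 along the path has the numbers leaning in its favour: they put C9-Br4 ahead, though not by enough on every measure for a firm call.

Then the pair to look at is again S5-C9 and C9-Br4: at 97% of the stretch of the path in which the bonds change the electronic energy at B3LYP-D3(BJ)/ma-def2-SVP (with p functions on hydrogen) in a conductor-like polarizable continuum model of acetonitrile is 2.2 kcal/mol above the complex of the two partners, with S5-C9 at 2.08 Å (bond order 0.81), C9-Br4 at 3.19 Å (0.03). At 97% of that stretch the path is not yet at its end: the energy there lies 10.6 kcal/mol above the minimum at the product end of the path. The step as a whole has a reaction energy of -8.4 kcal/mol in electronic energy between the minima at the two ends of the path at B3LYP-D3(BJ)/ma-def2-SVP (with p functions on hydrogen) in a conductor-like polarizable continuum model of acetonitrile. The blind forecast that the step would be somewhat uphill does not hold at this level: between these minima the step is downhill.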